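`[CH:6]#[N+:2][NH-:8].CC/[CH:9]=[CH:4]\C>>CC[C@H:9]1[CH:6]=[N:2][NH:8][C@H:4]1C`

`[CH:6]#[N+:2][NH-:8].C/[CH:4]=[CH:9]\CO>>C[C@@H:4]1[NH:8][N:2]=[CH:6][C@@H:9]1CO`

The two reactions shown share their class: either one, taken from left to right as drawn, is a 1,3-dipolar cycloaddition of a nitrile imine to an alkene.

One group separates the two: C9 carries an ethyl group in the ethyl member and a hydroxymethyl group in the hydroxymethyl member. Each left-hand side holds two molecules: the nitrile imine, with the chain C6, N2 and N8, and an open-chain alkene with the double bond C9-C4. Each right-hand side holds one molecule, with a ring of five atoms: C9, C6, N2, N8 and C4. The right-hand side has two bonds that the left-hand side lacks: C6-C9 forms and N8-C4 forms. No bond breaks. C6-N2 drops from a triple to a double bond, and C9-C4 drops to a single bond. The formal charges on N2 and N8 are gone. The changed group stands directly on C9, an atom whose bonds change: on an alkene carbon on the left-hand side, and on a ring carbon bonded to C6 and C4 on the right-hand side.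

Reactants and products keep the structures optimised at B3LYP-D3(BJ)/def2-SVP, where their harmonic frequencies are computed as well; a difference of 1.0 kcal/mol or less is too close to call; above that, the lower reaction energy is the more negative or less positive one; both reaction energies are defined alike: the difference between the separate, relaxed molecules of the two sides, with the left-hand side subtracted; the level B3LYP-D3(BJ)/def2-SVP and the gas phase are common to the four reaction energies; each free energy is that of ideal gases at 1 atm and 298.15 K; where two molecules become one, the free motion of two is traded for vibration in one, and the entropy so lost puts the reaction energy in free energy above the electronic one. In electronic energy the ethyl member shows a reaction energy of -62.5 kcal/mol, the hydroxymethyl member one of -65.2 kcal/mol; the hydroxymethyl member's reaction energy is the lower of the two, by 2.7 kcal/mol. The ethyl member has a reaction energy of -42.7 kcal/mol in free energy, the hydroxymethyl member one of -45.8 kcal/mol, so that the hydroxymethyl member lies 3.1 kcal/mol lower. The hydroxymethyl member's reaction energy less the ethyl member's equals the energy of an exchange on paper, in which the hydroxymethyl member's reaction runs forwards and the ethyl member's backwards. On going from electronic energy to free energy the reaction energy of the ethyl member shifts by +19.8 kcal/mol, the one of the hydroxymethyl member by +19.4 kcal/mol; that takes the difference from -2.7 kcal/mol to -3.1 kcal/mol: a change of 0.4 kcal/mol. Within the class (149 counted pairs from 178 reactions), the median sizes are 19.2 kcal/mol for the shift of a reaction energy and 0.4 kcal/mol for the change of a difference; in eight pairs out of ten the change stays at 0.8 kcal/mol or less; a lower member can be named in electronic energy in 101 pairs: in free energy the same member is lower in 93, the other in none, and the call is too close in 8; this pair is part of that count. If a further pair from the class is to be judged, no correction is applied: the difference in electronic energy is taken over in free energy, and eight times out of ten that misses by 0.8 kcal/mol or less; the ranking is kept in 93 of 101 ranked pairs; for a single reaction energy the median shift is 19.2 kcal/mol, two times the difference's 0.4 kcal/mol or more; the accuracy of the harmonic treatment is not what these counts test. Carried over unchanged, this pair's difference would be off by 0.4 kcal/mol, within the 0.8 kcal/mol allowed; the hydroxymethyl member stays the lower member, in electronic energy and in free energy.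

How often such an estimate holds was counted on some computed cases of the class; for further cases it may hold less often.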